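I begin with what the forecaster could see. It saw the structures, the bonds that change, the level and the medium. It saw no number of the calculation. I look at the same drawing: `C/[C:9](C1OCCO1)=[S+:8]\[O-:2].O=C[CH:6]=[CH2:3]>>C[C@@:9]1(C2OCCO2)[S:8][O:2][C@H:6](C=O)[CH2:3]1`.

As drawn, from left to right, this step is a 1,3-dipolar cycloaddition of a sulfine (a thiocarbonyl oxide) to an alkene. Partner A is `C/[C:9](=[S+:8]\[O-:2])C1OCCO1`, which bears O2, S8 and C9, and partner B is `[CH2:3]=[CH:6]C=O`, which bears C3 and C6.

I read the atoms one by one. C9 carries a methyl group and the dioxolane ring. C9 is double-bonded to S8, and S8 carries O2. C6 carries the formyl group. C3 is the methylene end of the double bond. Two bonds form: C9-C3 and O2-C6. C3-C6 drops to a single bond, and C9-S8 drops to a single bond as well. I trace the product ring: C9, S8, O2, C6, C3. That makes five atoms. I commit to that reading.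

Now the forecaster's reasoning. The forecaster reasoned that the formyl group polarized the double bond. It reasoned that C3 would be the electron-poor end and C6 the site for O2. It thought C9 was the more nucleophilic end of the dipole. So C9-C3 should be the bond in front at the saddle point, and O2-C6 should trail it. The forecaster expected a markedly uneven geometry with O2-C6 considerably longer than C9-C3. The forecaster reasoned that a reactive dipole and an activated alkene would ease the barrier. It reasoned that C9 would pay for becoming a quaternary carbon. The forecaster expected the long forming bonds to keep the geometry close to the separated partners. That should make the transition state early.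

I turn to the calculation. Barriers are counted from the complex of the two partners; unless something else is named they are given in free energy (harmonic, 1 M), in the gas phase, at ωB97X-D/def2-TZVP//B3LYP-D3(BJ)/def2-SVP.

Which orbital pair lies closer? The gap from the HOMO of partner A to the LUMO of partner B at B3LYP-D3(BJ)/def2-SVP, 4.6 eV, is smaller than the gap from the HOMO of partner B to the LUMO of partner A at B3LYP-D3(BJ)/def2-SVP, 5.2 eV.

I take the balance of the step next. The step has a reaction energy in free energy (harmonic, 1 M) between the minima at the two ends of the path at ωB97X-D/def2-TZVP//B3LYP-D3(BJ)/def2-SVP in the gas phase that comes to -16.7 kcal/mol.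

How high is the climb? The calculation gives a barrier of 32.7 kcal/mol in free energy (harmonic, 1 M) above the complex of the two partners at ωB97X-D/def2-TZVP//B3LYP-D3(BJ)/def2-SVP in the gas phase. The blind forecast of 22.0 kcal/mol for the barrier in free energy (harmonic, 1 M) above the complex of the two partners at ωB97X-D/def2-TZVP//B3LYP-D3(BJ)/def2-SVP in the gas phase was 10.7 kcal/mol too low.

What kind of path is it? The path runs in one stage.

I go to the saddle point itself. It is endo, with the formyl group s-trans to the reacting double bond beside it, and the reacting atoms form a ring of five. The optimised structure has C9-C3 at 2.09 Å at the transition state. The forecast of 2.20 Å for C9-C3 was 0.11 Å too long, which counts as a hit.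

The other new bond comes next. The same structure has O2-C6 at 2.34 Å. The forecast of 2.55 Å for O2-C6 was 0.21 Å too long.

I compare these with the closed ring. The ring has C9-C3 at 1.55 Å at the product end of the path and O2-C6 at 1.42 Å.

Lengths are one measure, and I want a second. By bond order is meant the Wiberg bond order in the IAO basis, by charge the IAO charge, at B3LYP-D3(BJ)/def2-SVP. The saddle point has C9-C3 with a bond order of 0.45 at the transition state and O2-C6 with a bond order of 0.24. Inside the two partners it has C9-S8 with a bond order of 1.22, C3-C6 with a bond order of 1.47 and S8-O2 with a bond order of 1.18.

How far has each new bond come? C9-C3 has covered 46% of the way to its product bond order, and O2-C6 has covered 25% of the way to its product bond order. At the transition state, O2-C6 is less advanced than C9-C3. The two forming bonds have made 35% of their change in bond order on average at the transition state. The blind forecast that the transition state would be early holds: this is an early transition state.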